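Shown `[O:5]=[CH2:4].[H]/N=[CH:8]/[CH:1](C)[NH:2]O>>C/[CH:1]=[N:2]/O.[H]/N=[CH:8]/[CH2:4][OH:5]`, the forecaster thought of a group transfer running through a cyclic array of six atoms. The drawing says which bonds must change: C4-C8 forms, O5-H2 forms, C8-C1 breaks and H2-N2 breaks, while C1-N2 rises to a double bond and C4-O5 drops to a single bond. On the left stand a small carbonyl compound and a chain in which the imine carbon C8 is joined to C1. C1 bears a methyl group and the nitrogen N2, and N2 carries a hydroxyl group and H2.

The forecaster pictured a carbonyl-ene type reaction, with a carbon-carbon bond giving way in place of a carbon-hydrogen bond. It reasoned that the growing double bond between C1 and N2 should drive this fragmentation. The forecaster judged that attack at C4 should be comparatively easy, since formaldehyde would be a very reactive enophile. Breaking a carbon-carbon sigma bond in the one concerted event would put the barrier above that of an ordinary ene reaction of formaldehyde. The forecaster expected it to stay beneath a purely thermal retro-ene of a hydrocarbon, since the products would be stabilized. A single figure for the barrier should lie between those two limits. The forecaster expected C4-C8 at the saddle point to be fairly far from its final length, while C8-C1 should be clearly stretched. The forecaster reasoned that both partial bonds should stand near the midpoint of their change. H2 should be roughly shared between N2 and O5, and the transition state should then be central.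

Now to the molecules as computed. Partner A is `[H]/N=[CH:8]/[CH:1](C)[NH:2]O`, which bears C1, N2, C8 and H2, and partner B is `[CH2:4]=[O:5]`, which bears C4 and O5. What follows is electronic energy at B3LYP-D3(BJ)/def2-SVP in the gas phase wherever nothing else is named, with each barrier counted from the complex of the two partners. Single-point work on the optimised structures gives a barrier of 58.4 kcal/mol in electronic energy above the complex of the two partners at ωB97M-V/def2-TZVP//B3LYP-D3(BJ)/def2-SVP in the gas phase. A second treatment of the same structures arrives at a barrier of 55.6 kcal/mol in electronic energy above the complex of the two partners at M06-2X/def2-TZVP//B3LYP-D3(BJ)/def2-SVP in the gas phase. On the geometries themselves the climb comes to a barrier of 49.7 kcal/mol in electronic energy above the complex of the two partners at B3LYP-D3(BJ)/def2-SVP in the gas phase. The blind forecast of 35.0 kcal/mol for the barrier in electronic energy above the complex of the two partners at B3LYP-D3(BJ)/def2-SVP in the gas phase was 14.7 kcal/mol too low.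

For the step as a whole the calculation has a -10.8 kcal/mol reaction energy in electronic energy between the minima at the two ends of the path at B3LYP-D3(BJ)/def2-SVP in the gas phase. Where does the cost of reaching the saddle point sit? The electronic distortion energy of partner A at B3LYP-D3(BJ)/def2-SVP in the gas phase, 54.4 kcal/mol, is larger than that of partner B, 15.6 kcal/mol. Against that stands an electronic interaction energy of -29.1 kcal/mol between the two distorted partners at the transition state at B3LYP-D3(BJ)/def2-SVP in the gas phase. Partner A has the HOMO of partner A at -6.4 eV at B3LYP-D3(BJ)/def2-SVP and the LUMO of partner A at -0.2 eV at B3LYP-D3(BJ)/def2-SVP. Partner B has the HOMO of partner B at -7.4 eV at B3LYP-D3(BJ)/def2-SVP and the LUMO of partner B at -1.3 eV at B3LYP-D3(BJ)/def2-SVP. On the frontier orbitals, the gap from the HOMO of partner A to the LUMO of partner B at B3LYP-D3(BJ)/def2-SVP, 5.1 eV, is smaller than the gap from the HOMO of partner B to the LUMO of partner A at B3LYP-D3(BJ)/def2-SVP, 7.2 eV.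

The geometry comes next. The path delivers the finished carbon-carbon bond with a C4-C8 distance of 1.51 Å at the product end of the path. At the saddle point the optimised structure has a C4-C8 distance of 1.87 Å at the transition state, and the forecast of 2.15 Å for C4-C8 was 0.28 Å too long. The bond that must break starts from a C8-C1 distance of 1.51 Å at the reactant end of the path. The saddle point has a C8-C1 distance of 1.92 Å at the transition state. The forecast of 2.05 Å for C8-C1 was 0.13 Å too long, which counts as a hit. The moving hydrogen H2 starts from an H2-N2 distance of 1.03 Å at the reactant end of the path. In the saddle point it shows an H2-N2 distance of 1.13 Å at the transition state and an O5-H2 distance of 1.36 Å. This structure carries a single imaginary frequency of 858i cm-1, and along the path the bonds change in one stage. In that mode, O5-H2 makes up 52% of the stretching of the four forming and breaking bonds in the imaginary mode, and H2-N2 makes up 23% of the stretching of the four forming and breaking bonds in the imaginary mode.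

How far has each bond come? The charges are IAO charges and the bond orders are of Wiberg's kind, in the IAO basis. Partner A has given up 0.24 e of charge at the transition state, and partner B has taken up 0.24 e of charge at the transition state. On the heavy-atom bonds and the hydrogen alike, the bond order of O5-H2 at the transition state, 0.27, is smaller than that of C4-C8, 0.56. The bond order of H2-N2 at the transition state, 0.62, is larger than that of C8-C1, 0.51. By both bond order and distance, H2 lies further towards N2 than the forecast of a roughly shared hydrogen suggested. C4-C8 has covered 56% of the way to its product bond order at the transition state, and C8-C1 has covered 48% of the way to its product bond order. For the moving hydrogen, H2-N2 and O5-H2 are about equally far along at the transition state. The four forming and breaking bonds have made 42% of their change in bond order on average at the transition state. The blind forecast that the transition state would be central holds: the saddle point is central.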